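Start with the groups you can read off this drawing, `C[C:4](=[O:8])[N-:9][N+:1]#[C:5]c1cc(F)cc(F)c1>>C[c:4]1[o:8][c:5](-c2cc(F)cc(F)c2)[n:1][n:9]1`: C4 carries a methyl group, and C5 carries a phenyl ring with two fluorine atoms, each meta to the ring carbon attached to C5. The step drawn here, read from left to right, is a ring closure of an N-acyl nitrile imine to a 1,3,4-oxadiazole.

What do you have on the left? One open-chain molecule, `C[C:4](=[O:8])[N-:9][N+:1]#[C:5]c1cc(F)cc(F)c1`, neutral overall, with two formal charges: minus on N9 and plus on N1. O8 is the carbonyl oxygen on C4, and C5 is triply bonded to N1. And on the right? One molecule again, `C[c:4]1[n:9][n:1][c:5](-c2cc(F)cc(F)c2)[o:8]1`, a five-membered ring with no formal charges. O8 and C5 stand at the two ends of the five-atom chain O8, C4, N9, N1, C5, so a bond between them closes that ring.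

Which bond is new? C5-O8 forms. Which connection between two atoms is gone? None is. The changes elsewhere are changes of bond order, and you can read them off once you write the ring with localised bonds. C4-O8 drops to a single bond. N9-C4 rises to a double bond. C5-N1, a triple bond on the left, is a double bond on the right. The minus on N9 and the plus on N1 are both gone.

The two reaction energies told here are taken between the reactant and the product, each at its lowest located minimum, as the product side's energy less the reactant side's; the geometries, the harmonic frequencies and the energies all come from one level, B3LYP-D3(BJ)/def2-SVP in the gas phase; the class is one in which one molecule becomes another; free energies are for ideal gases at 298.15 K, each species at 1 atm. The correction of this step is +4.2 kcal/mol: its reaction energy is -34.1 kcal/mol in electronic energy and -29.9 kcal/mol in free energy. Zero-point energy and thermal enthalpy give +0.9 kcal/mol of the correction, the entropy term +3.3 kcal/mol. Leaving the class aside and counting all 14,077 computed steps in which one molecule becomes another, none larger than 26 non-hydrogen atoms, the correction has a median of 0.0 kcal/mol, and four in five lie between -1.7 kcal/mol and +2.8 kcal/mol; for a step whose class is not counted, that gives: the electronic reaction energy as it stands, margin 2.8 kcal/mol. In this class by itself 134 steps are counted: a median correction of +3.7 kcal/mol, with four in five from +3.3 kcal/mol to +4.4 kcal/mol; this step lies inside that range. For a further step of the class: add 3.7 kcal/mol to its electronic reaction energy to obtain the one in free energy; margin 0.7 kcal/mol, as far as that range reaches from the median; both margins are on the correction between the two kinds of energy, neither on the level's own error. On this step the coarser rule adds nothing: -34.1 kcal/mol against -29.9 kcal/mol computed, 4.2 kcal/mol apart, outside the coarser rule's margin of 2.8 kcal/mol. With the class's median instead, -34.1 kcal/mol plus 3.7 kcal/mol makes -30.4 kcal/mol, 0.5 kcal/mol away from the computed -29.9 kcal/mol, inside the class's margin of 0.7 kcal/mol; the nearer estimate is the class's. This step's electronic reaction energy is better taken from ωB97M-V/def2-TZVP, which on the same geometries gives -43.4 kcal/mol.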